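`Cl[c:8]1o[cH:4][cH:3][cH:1]1.O=C[C:9](F)=[CH2:5]`

Which bonds have to be made here, and which have to give way? C8-C9 forms and C4-C5 forms; these are the two new bonds between the furan `Clc1ccco1` and the fluorinated enal `C=C(F)C=O`. With labels, the whole change is `Cl[c:8]1o[cH:4][cH:3][cH:1]1.O=C[C:9](F)=[CH2:5]>>O=C[C@@:9]1(F)[C@@:8]2(Cl)O[C@H:4]([CH:3]=[CH:1]2)[CH2:5]1`. C8 carries the chlorine and C9 carries both the fluorine and the aldehyde group, so one new bond joins two substituted carbons. The other new bond joins the ring carbon C4 to the methylene end C5. Inside the furan, C8-C1 drops to a single bond and C3-C4 drops to a single bond, while C1-C3 rises to a double bond. In the alkene, C9-C5 drops to a single bond. The product `O=C[C@:9]1(F)[CH2:5][C@H:4]2[CH:3]=[CH:1][C@:8]1(Cl)O2` is a bicycle with an oxygen bridge between C8 and C4.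

At the saddle point the reacting atoms form a ring of six atoms, and the approach is exo, with the enal s-cis. The stationary points were all optimised at B3LYP-D3(BJ)/def2-SVP in the gas phase; every other level named below is a single point on those structures.

What must be fixed before any energy can be quoted? A convention: unless something else is named, an energy here is an electronic energy at B3LYP-D3(BJ)/def2-SVP in the gas phase, and a barrier is counted from the separated molecules.

How high is the saddle point, then, and where does the product lie? The optimisation's own level yields a barrier in electronic energy above the separated molecules at B3LYP-D3(BJ)/def2-SVP in the gas phase that comes to 13.1 kcal/mol. For the product side it yields a reaction energy in electronic energy between the separate, relaxed molecules of the two sides at B3LYP-D3(BJ)/def2-SVP in the gas phase that comes to -11.1 kcal/mol.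

A sceptic asks next what remains of these values once the level is changed. Start with the level of the closest name. The single points deliver a barrier in electronic energy above the separated molecules at B3LYP/def2-SVP//B3LYP-D3(BJ)/def2-SVP in the gas phase that comes to 21.4 kcal/mol. As a shift, going from B3LYP-D3(BJ)/def2-SVP to B3LYP/def2-SVP//B3LYP-D3(BJ)/def2-SVP, in electronic energy in the gas phase, raises the barrier, counted from the separated molecules, by 8.3 kcal/mol. The product side comes with a reaction energy in electronic energy between the separate, relaxed molecules of the two sides at B3LYP/def2-SVP//B3LYP-D3(BJ)/def2-SVP in the gas phase that comes to -2.8 kcal/mol.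

What does the next level say? Here the calculation has a barrier in electronic energy above the separated molecules at PBE0-D3(BJ)/def2-SVP//B3LYP-D3(BJ)/def2-SVP in the gas phase that comes to 10.3 kcal/mol. Against the starting level, going from B3LYP-D3(BJ)/def2-SVP to PBE0-D3(BJ)/def2-SVP//B3LYP-D3(BJ)/def2-SVP, in electronic energy in the gas phase, lowers the barrier, counted from the separated molecules, by 2.8 kcal/mol. Its answer for the product is a reaction energy in electronic energy between the separate, relaxed molecules of the two sides at PBE0-D3(BJ)/def2-SVP//B3LYP-D3(BJ)/def2-SVP in the gas phase that comes to -19.4 kcal/mol.

One level is left to ask. It returns a barrier in electronic energy above the separated molecules at M06-2X/def2-TZVP//B3LYP-D3(BJ)/def2-SVP in the gas phase that comes to 19.1 kcal/mol. For the product it returns a reaction energy in electronic energy between the separate, relaxed molecules of the two sides at M06-2X/def2-TZVP//B3LYP-D3(BJ)/def2-SVP in the gas phase that comes to -12.2 kcal/mol. Set against the geometry's own level, going from B3LYP-D3(BJ)/def2-SVP to M06-2X/def2-TZVP//B3LYP-D3(BJ)/def2-SVP, in electronic energy in the gas phase, raises the barrier, counted from the separated molecules, by 6.0 kcal/mol.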